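`CC(=O)Oc1cccc([C:7]#[N+:4][S-:8])c1.C[CH:3]=[CH2:6]`

I look at the two molecules first. C7 carries an aryl ring, and that ring has an ester group in the meta position. C7 is joined to N4, and N4 to S8, with a formal plus on N4 and a formal minus on S8. In the alkene, C3 carries a methyl group and C6 is a bare methylene end. Here is the step as drawn: `CC(=O)Oc1cccc([C:7]#[N+:4][S-:8])c1.C[CH:3]=[CH2:6]>>CC(=O)Oc1cccc([C:7]2=[N:4][S:8][CH2:6][C@@H:3]2C)c1`. Two bonds form, C7-C3 and S8-C6. C7-N4 is drawn triple on the left and double on the right, and C3-C6 drops to a single bond. The product holds a five-membered ring. As drawn, from left to right, this step is a 1,3-dipolar cycloaddition of a nitrile sulfide to an alkene.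

What would a forecaster make of this from the structures alone? The forecaster judged the orbital match with propene to be only moderate. It reasoned that the high-lying filled orbital of the dipole would keep the barrier low. It also expected a linear dipole to bend cheaply. The forecaster argued that two pi bonds would be traded for two sigma bonds. It pictured a weakly bound dipole becoming a comfortable ring, and it expected a strongly downhill step.

Now I need a height, and a convention for it: unless something else is named, an energy here is an electronic energy at ωB97M-V/def2-TZVP on geometries from B3LYP-D3(BJ)/def2-SVP in the gas phase, and a barrier is counted from the separated molecules. I start with the bare saddle point, and the calculation gives an 8.8 kcal/mol barrier in electronic energy above the separated molecules at ωB97M-V/def2-TZVP//B3LYP-D3(BJ)/def2-SVP in the gas phase. The blind forecast of 12.0 kcal/mol for the barrier in electronic energy above the separated molecules at ωB97M-V/def2-TZVP//B3LYP-D3(BJ)/def2-SVP in the gas phase was 3.2 kcal/mol too high.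

Now I change the kind of energy, one term at a time. With zero-point energy I get a 9.8 kcal/mol barrier in electronic energy with zero-point energy above the separated molecules at ωB97M-V/def2-TZVP//B3LYP-D3(BJ)/def2-SVP in the gas phase. Enthalpy gives a 9.3 kcal/mol barrier in enthalpy above the separated molecules at ωB97M-V/def2-TZVP//B3LYP-D3(BJ)/def2-SVP in the gas phase. Harmonic free energy gives a 22.5 kcal/mol barrier in free energy (harmonic, 1 atm) above the separated molecules at ωB97M-V/def2-TZVP//B3LYP-D3(BJ)/def2-SVP in the gas phase. Grimme's treatment of low modes gives each vibration an entropy between that of a harmonic oscillator and that of a free rotor, closer to the rotor the softer the vibration, while zero-point energy and enthalpy stay harmonic. With that treatment I reach a 22.9 kcal/mol barrier in free energy (low modes after Grimme, 1 atm) above the separated molecules at ωB97M-V/def2-TZVP//B3LYP-D3(BJ)/def2-SVP in the gas phase. Next I switch the standard state. The harmonic form then gives a 20.6 kcal/mol barrier in free energy (harmonic, 1 M) above the separated molecules at ωB97M-V/def2-TZVP//B3LYP-D3(BJ)/def2-SVP in the gas phase. The Grimme form gives a 21.0 kcal/mol barrier in free energy (low modes after Grimme, 1 M) above the separated molecules at ωB97M-V/def2-TZVP//B3LYP-D3(BJ)/def2-SVP in the gas phase.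

Where do I count from? The separated molecules have been my zero so far. The partners also form a complex at the reactant end of the path, and that minimum is a zero of its own. From there I get a 16.5 kcal/mol barrier in electronic energy above the complex of the two partners at ωB97M-V/def2-TZVP//B3LYP-D3(BJ)/def2-SVP in the gas phase. The free-energy count from that complex gives an 18.5 kcal/mol barrier in free energy (harmonic, 1 M) above the complex of the two partners at ωB97M-V/def2-TZVP//B3LYP-D3(BJ)/def2-SVP in the gas phase. Counted from the complex of the two partners the barrier in electronic energy at B3LYP-D3(BJ)/def2-SVP in the gas phase is 8.7 kcal/mol higher than counted from the separated molecules. The depth of the complex is no sharp number here: in a double-zeta basis close partners borrow each other's basis functions, and that lowers both the complex and the transition state by a few kcal/mol against the separated molecules.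

Where does the step lead? The path ends with a reaction energy of -46.3 kcal/mol in electronic energy between the minima at the two ends of the path at ωB97M-V/def2-TZVP//B3LYP-D3(BJ)/def2-SVP in the gas phase. I also find a reaction energy of -36.3 kcal/mol in electronic energy between the minima at the two ends of the path at B3LYP-D3(BJ)/def2-SVP in the gas phase. I then get a reaction energy of -53.9 kcal/mol in electronic energy between the separate, relaxed molecules of the two sides at ωB97M-V/def2-TZVP//B3LYP-D3(BJ)/def2-SVP in the gas phase. The blind forecast of -49.0 kcal/mol for the reaction energy in electronic energy between the separate, relaxed molecules of the two sides at ωB97M-V/def2-TZVP//B3LYP-D3(BJ)/def2-SVP in the gas phase was 4.9 kcal/mol too high.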